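We have `C[C:3](=[O:6])[O:8][CH2:4][CH2:2]c1ccc(C(F)(F)F)cc1>>C[C:3]([OH:6])=[O:8].FC(F)(F)c1ccc([CH:2]=[CH2:4])cc1` on the board, and the forecaster thought straight away of O6 reaching across to take H2 from C2. The step drawn here, read from left to right, is an ester pyrolysis (syn elimination of an acid from a carboxylic or carbonic ester).

Let us read the drawing slowly before we go on. C2 is the benzylic carbon and carries H2. C4 is the methylene carbon bonded to the ester oxygen O8. C3 carries O8, the carbonyl oxygen O6 and a methyl group. The aryl ring has a trifluoromethyl group para to the chain. On the right of the arrow, the former H2 sits on O6. One bond forms, H2-O6, and two break, H2-C2 and C4-O8. In the drawing, O8-C3 rises to a double bond, C3-O6 drops to a single bond and C2-C4 rises to a double bond.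

Now the forecaster's route to a barrier. The forecaster reasoned that closing a ring of C2, C4, O8, C3, O6 and H2 should cost energy. It reasoned that a separation of charge should cost energy as well. It thought the forming double bond should gain from conjugation with the aryl ring. The forecaster argued that the trifluoromethyl group should slightly disfavour positive character along the chain. It also reasoned that the same group should make H2 easier to remove, and it concluded that the two effects should roughly cancel. The forecaster reasoned its way from there to a number for the barrier.

The same person then turned to the geometry. The forecaster expected C4-O8 to be strongly stretched at the transition state and H2-O6 to be still long. It pictured H2 roughly midway between C2 and O6. It judged that the transition state as a whole should be central.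

We turn to the calculation, and we begin with the height of the climb. The setting, unless another is named: free energy (harmonic, 1 atm), ωB97M-V/def2-TZVP//B3LYP-D3(BJ)/def2-SVP, the gas phase, with a barrier measured from the minimum at the reactant end of the path. On the geometries optimised at B3LYP-D3(BJ)/def2-SVP, the saddle point's and those of the minima on both sides, the barrier in free energy (harmonic, 1 atm) above the minimum at the reactant end of the path in the gas phase comes to 40.0 kcal/mol at B3LYP-D3(BJ)/def2-SVP, 43.0 kcal/mol at B3LYP-D3(BJ)/6-31G(d), 41.0 kcal/mol at PBE0-D3(BJ)/def2-SVP, 40.5 kcal/mol at PBE0-D3(BJ)/def2-TZVP and 44.1 kcal/mol at ωB97M-V/def2-TZVP. The blind forecast of 43.0 kcal/mol for the barrier in free energy (harmonic, 1 atm) above the minimum at the reactant end of the path at ωB97M-V/def2-TZVP//B3LYP-D3(BJ)/def2-SVP in the gas phase was 1.1 kcal/mol too low, which counts as a hit. The overall step carries a 5.1 kcal/mol reaction energy between the minima at the two ends of the path, in free energy (harmonic, 1 atm) at ωB97M-V/def2-TZVP//B3LYP-D3(BJ)/def2-SVP in the gas phase.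

Now we go round the ring on the board, one bond at a time. The carbon-oxygen bond comes up in the optimised structure as C4-O8 measuring 1.44 Å at the reactant end of the path and C4-O8 measuring 1.85 Å at the transition state. The forecast of 2.02 Å for C4-O8 was 0.17 Å too long. On the carbon side of the moving hydrogen we write down H2-C2 measuring 1.10 Å at the reactant end of the path and H2-C2 measuring 1.40 Å at the transition state. On the oxygen side we write down H2-O6 measuring 0.98 Å at the product end of the path and H2-O6 measuring 1.22 Å at the transition state. The forecast of 1.32 Å for H2-O6 was 0.10 Å too long, which counts as a hit.

What does the motion across the saddle point look like? The computed structure has a single imaginary frequency of 1595i cm-1. Here H2-O6 makes up 48% of the stretching of the three forming and breaking bonds in the imaginary mode, H2-C2 makes up 51% of the stretching of the three forming and breaking bonds in the imaginary mode and C4-O8 makes up 1% of the stretching of the three forming and breaking bonds in the imaginary mode. Along the path H2-O6 and C4-O8 change together.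

For the electrons we need one definition on the board. By bond order is meant the Wiberg bond order in the IAO basis, by charge the IAO charge, at B3LYP-D3(BJ)/def2-SVP. The saddle point has H2-O6 with a bond order of 0.43 at the transition state, H2-C2 with a bond order of 0.39 and C4-O8 with a bond order of 0.48. The bond order of C4-O8 at the transition state, 0.48, is larger than that of H2-C2, 0.39. Around the ring we also note C2-C4 with a bond order of 1.29 at the transition state, O8-C3 with a bond order of 1.43 and C3-O6 with a bond order of 1.41.

How far has each bond come? H2-O6 has made 54% of its change in bond order. H2-C2 has made 60% of its change in bond order. C4-O8 has made 48% of its change in bond order. On average the three forming and breaking bonds stand at 54% of their change in bond order, and the calculation adds a synchronicity of 0.94 at the transition state. The blind forecast that the transition state would be central holds: the transition state is central.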